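`Cl[C:9]#[N+:6][N-:5]c1ccccc1.COB(OC)[C:8]#[CH:4]`

What changes from member to member along with the barrier, when a single group on C8 is exchanged and everything else in the reaction stays as drawn?

What do all four members share? The dimethoxyboryl member is drawn as `Cl[C:9]#[N+:6][N-:5]c1ccccc1.COB(OC)[C:8]#[CH:4]>>COB(OC)[c:8]1[c:9](Cl)[n:6][n:5](-c2ccccc2)[cH:4]1`. Each member starts from the same chlorinated partner, `Cl[C:9]#[N+:6][N-:5]c1ccccc1`, and from a terminal alkyne. On that partner C9 bears the chlorine and N5 bears the phenyl ring. On the alkyne, C4 bears the hydrogen and C8 bears the group that varies. Two bonds form, C9-C8 and N5-C4, and none breaks as drawn. The reacting atoms C9, N6, N5, C4 and C8 form a ring of five atoms at the transition state, and that ring stays in each product, as in `COB(OC)c1cn(-c2ccccc2)nc1Cl`.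

Where do the members differ? The four alkynes are `[CH:4]#[C:8]B(OC)OC`, `[CH:4]#[C:8]c1ccc(F)cc1`, `[CH:4]#[C:8]c1cccnc1` and `[CH:4]#[C:8]c1ccccn1`: the dimethoxyboryl, 4-fluorophenyl, 3-pyridyl and 2-pyridyl members, in that order. The change sits directly on a reacting atom, C8, and in the new ring that atom is bonded to C9. By the atom bonded to C8 the members fall into two groups: in the dimethoxyboryl member it is boron, which carries two methoxy groups, and in the other three it is a carbon of a six-membered ring. Those three rings divide again. The 4-fluorophenyl ring holds no ring nitrogen and carries fluorine on the carbon opposite the one bonded to C8. The two pyridyl rings each hold a ring nitrogen: in the 2-pyridyl member it is bonded directly to the carbon that bears C8, and in the 3-pyridyl member one ring carbon lies between them.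

How high is the barrier, then? The level is ωB97M-V/def2-TZVP//B3LYP-D3(BJ)/def2-SVP in the gas phase, the energies are given in electronic energy and a barrier is counted from the separated molecules, unless something else is named. Setting the boron group beside the fluorinated ring, the calculation finds that the barrier in electronic energy above the separated molecules at ωB97M-V/def2-TZVP//B3LYP-D3(BJ)/def2-SVP in the gas phase for the dimethoxyboryl member, 2.7 kcal/mol, is lower than that for the 4-fluorophenyl member, 5.7 kcal/mol. The two pyridyl members come next: the barrier in electronic energy above the separated molecules at ωB97M-V/def2-TZVP//B3LYP-D3(BJ)/def2-SVP in the gas phase for the 3-pyridyl member, 5.4 kcal/mol, and that for the 2-pyridyl member, 4.4 kcal/mol, are about the same. All four lie within a range of 3.0 kcal/mol between the lowest and the highest value of the barrier in electronic energy above the separated molecules at ωB97M-V/def2-TZVP//B3LYP-D3(BJ)/def2-SVP in the gas phase in the series.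

Does the energy of the whole reaction change from member to member? The calculation ranks the full conversion into the ring products: in rising order of the reaction energy in electronic energy between the separate, relaxed molecules of the two sides at ωB97M-V/def2-TZVP//B3LYP-D3(BJ)/def2-SVP in the gas phase: the 2-pyridyl member, -119.8 kcal/mol; the 3-pyridyl member, -116.4 kcal/mol, and the 4-fluorophenyl member, -115.8 kcal/mol, about the same; the dimethoxyboryl member, -113.6 kcal/mol.

How far have the two new bonds come when the transition state is reached? For this question, the bond orders are of Wiberg's kind, in the IAO basis and the charges are IAO charges, at B3LYP-D3(BJ)/def2-SVP. On the place of the saddle point along the path, the transition state is early in all four members. In the boron-bearing member, C9-C8 has made 14% of its change in bond order at the transition state of the dimethoxyboryl member, and N5-C4 has made 16% of its change in bond order. N5-C4 and C9-C8 are about equally far along at the transition state of the dimethoxyboryl member. Turning to the 2-pyridyl member, C9-C8 has made 14% of its change in bond order at the transition state of the 2-pyridyl member, and N5-C4 has made 13% of its change in bond order. At the transition state of the 2-pyridyl member, C9-C8 and N5-C4 are about equally far along.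

How long is the new bond N5-C4 at that point in each member? In the optimised structures, in rising order of the length of N5-C4 at the transition state: the dimethoxyboryl member, 2.34 Å; the 3-pyridyl member, 2.43 Å, and the 4-fluorophenyl member, 2.43 Å, and the 2-pyridyl member, 2.45 Å, about the same.

One quantity remains: what charge does C8, the atom that carries the varied group, hold at the transition state? Computed for that atom, in rising order of the charge on C8 at the transition state: the dimethoxyboryl member, -0.16 e; the 2-pyridyl member, -0.05 e, and the 3-pyridyl member, -0.04 e, and the 4-fluorophenyl member, -0.04 e, about the same.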